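The question is how the open-chain chloro ether below closes to its bicyclic product, which bonds change, and how high the barrier is.

In `Cl[C:2](/[CH:7]=[CH:8]/COC[CH:3]=[CH2:4])=[CH2:5]>>Cl[C:2]1=[CH:7][C@@H:8]2COC[C@H:3]2[CH2:4][CH2:5]1`, chlorine sits on C2, which is double-bonded to the methylene end C5 and single-bonded to C7. C7 is double-bonded to C8, and C8 carries a methylene group that leads through the ether oxygen and a second methylene group to C3. C3 is double-bonded to the methylene end C4. Two bonds form, C8-C3 and C5-C4. C2-C5 drops to a single bond, C8-C7 drops to a single bond, C3-C4 drops to a single bond, and C7-C2 rises to a double bond. The drawn product holds a five-membered ring containing the ether oxygen, fused to a six-membered ring that carries the chlorine.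

The step drawn here, read from left to right, is an intramolecular Diels-Alder reaction.

The forecaster reasoned that the short tether would bring C8 and C3 close before C5 and C4 could meet. It expected C8-C3 to change before C5-C4. The forecaster pictured a single saddle on a path running in one stage, with no intermediate on the way. That saddle should lie central, with both new bonds partly formed. The forecaster expected little electronic push, because the C3-C4 double bond carried no activating group and the chlorine would only modestly perturb its neighbours. The forecaster judged the barrier by that of an unactivated all-carbon closure.

For the path itself, energies are given in electronic energy at B3LYP-D3(BJ)/def2-SVP in the gas phase and a barrier is counted from the minimum at the reactant end of the path, unless something else is named. The charges are IAO charges and the bond orders are of Wiberg's kind, in the IAO basis.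

Take the pairs C8 with C3 and C5 with C4: once 2% of the stretch of the path in which the bonds change lies behind, the electronic energy at B3LYP-D3(BJ)/def2-SVP in the gas phase has come to 8.9 kcal/mol above the minimum at the reactant end of the path; C8-C3 measures 2.62 Å (bond order 0.05), C5-C4 measures 2.83 Å (0.05).

Where does the transition state lie? The transition state comes at 47% of the stretch of the path in which the bonds change. The blind forecast that the transition state would be central does not hold: early or late is judged here by the bond orders: on average the two forming bonds have come 35% of their way at the transition state (early under 40%, late over 60%), which makes it early; the place on the way, in per cent of the stretch, is a second measure.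

Do C8-C3 and C5-C4 change together or one after the other? The blind forecast that C8-C3 would change before C5-C4 along the path does not hold: along the path C5-C4 and C8-C3 change together. Bond by bond, C8-C3 is half changed at 57% of the stretch of the path in which the bonds change, and C5-C4 is half changed at 55% of that stretch.

On the profile as a whole, the blind forecast that the path would run in one stage holds: the path runs in one stage.

How high is the barrier? The calculation gives a barrier that comes to 22.8 kcal/mol above the minimum at the reactant end of the path, in electronic energy at ωB97M-V/def2-TZVP//B3LYP-D3(BJ)/def2-SVP in the gas phase. Beside it stands a barrier that comes to 18.0 kcal/mol above the minimum at the reactant end of the path, in electronic energy at B3LYP-D3(BJ)/def2-SVP in the gas phase. The blind forecast of 26.0 kcal/mol for the barrier in electronic energy above the minimum at the reactant end of the path at B3LYP-D3(BJ)/def2-SVP in the gas phase proved 8.0 kcal/mol too high.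

Return to C8-C3 and C5-C4: once 97% of the stretch of the path in which the bonds change lies behind, the electronic energy at B3LYP-D3(BJ)/def2-SVP in the gas phase has come to 22.7 kcal/mol below the minimum at the reactant end of the path; C8-C3 measures 1.65 Å (bond order 0.91), C5-C4 measures 1.71 Å (0.94).

At 97% of that stretch the path is not yet at its end: the energy there lies 16.8 kcal/mol above the minimum at the product end of the path. The calculation finds a reaction energy that comes to -39.5 kcal/mol between the minima at the two ends of the path, in electronic energy at B3LYP-D3(BJ)/def2-SVP in the gas phase.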